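In `CC(=O)[CH:6]=[N+:3]=[N-:8].CC(C)[C:1]#[CH:9]>>CC(=O)[C@@H:6]1[N:3]=[N:8][CH:9]=[C:1]1C(C)C`, the bonds to be made are C6-C1 and N8-C9.

As drawn, from left to right, this step is a 1,3-dipolar cycloaddition of a diazo compound to an alkyne.

Which molecules bring these atoms? The diazo compound `CC(=O)[CH:6]=[N+:3]=[N-:8]` is also a ketone: an acetyl group and one hydrogen sit on C6, C6 is double-bonded to N3, and N3 is double-bonded to the terminal nitrogen N8. N3 carries the formal positive charge and N8 the formal negative charge. The alkyne `[CH:9]#[C:1]C(C)C` has its triple bond between C1, which bears an isopropyl group, and C9, which bears one hydrogen.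

What is new on the product side? C6-C1 joins the acetyl-bearing carbon to the isopropyl-bearing alkyne carbon, and N8-C9 joins the terminal nitrogen to the alkyne carbon with the hydrogen. The product `CC(=O)[C@@H:6]1[N:3]=[N:8][CH:9]=[C:1]1C(C)C` has a ring of five atoms, in the order C6, N3, N8, C9, C1.

What is gone? No atom leaves, and no bond is broken outright. C6-N3 drops to a single bond. C1-C9 is drawn triple on the left and double on the right. The two formal charges are gone as well.

What else does the drawing give? C6 is a stereocentre in the product, drawn as one configuration.

All energies are electronic energies in the gas phase; both levels are run on one set of geometries, from B3LYP-D3(BJ)/def2-SVP; each reaction energy is taken between the separate, relaxed molecules of the two sides. At B3LYP/def2-SVP this step's reaction energy is -40.6 kcal/mol; at B3LYP-D3(BJ)/def2-SVP it is -48.1 kcal/mol; the shift is -7.5 kcal/mol. Over 479 counted steps of this class, shifts run from -9.5 kcal/mol to -5.5 kcal/mol in eight cases of ten, with a median of -7.3 kcal/mol; among those counted, this step lies inside that span. As to a further step of the class, the class's rule gives that step's reaction energy at B3LYP-D3(BJ)/def2-SVP as the one at B3LYP/def2-SVP less 7.3 kcal/mol, allowing 2.2 kcal/mol (how far that span reaches from its median); what the margin covers is the shift's spread among the counted steps, not the error of either level. Applied to this step, the rule turns -40.6 kcal/mol into -47.9 kcal/mol (less 7.3 kcal/mol), against -48.1 kcal/mol at B3LYP-D3(BJ)/def2-SVP; the difference, 0.2 kcal/mol, is inside the margin.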